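In `F[B-:2](F)([CH2:7][CH:1]=[CH2:4])[N+:3](CC1OCCO1)=[CH2:6]>>F[B:2](F)[N:3](CC1OCCO1)[CH2:6][CH2:4][CH:1]=[CH2:7]` the bond to be made is C4-C6 and the bond to be broken is C7-B2. The step drawn here, read from left to right, is a transfer of the allyl group from boron to the imine carbon within the adduct of an allylborane with an imine, over a ring of six, giving an aminoborane. The reactant `[CH2:4]=[CH:1][CH2:7][B-:2](F)(F)[N+:3](=[CH2:6])CC1OCCO1` carries a negative formal charge on B2 and a positive formal charge on N3. B2 bears two fluorines, the allyl carbon C7 and N3. N3 bears B2, the methylene carbon C6, to which it is drawn double, and a methylene linker that ends at the ring carbon between the two oxygens of a five-membered dioxolane. The allyl group runs from the methylene carbon C7 through the methine carbon C1 to the terminal methylene carbon C4, with the double bond drawn between C1 and C4. In the product `[CH2:7]=[CH:1][CH2:4][CH2:6][N:3](CC1OCCO1)[B:2](F)F` no atom carries a formal charge. C4-C6 forms and C7-B2 breaks. N3-C6 drops to a single bond, C4-C1 drops to a single bond, and C1-C7 rises to a double bond. B2 ends with two fluorines and N3 as its three partners, and C7 becomes the terminal methylene carbon of a butenyl chain on N3. Every structure stays as optimised in the gas phase; a solvent model changes the energy alone; every barrier is taken from the reactant at its lowest located minimum; every barrier here is an electronic energy at B3LYP-D3(BJ)/def2-SVP. This step's barrier stands at 5.5 kcal/mol in the gas phase and at 6.1 kcal/mol in a conductor-like polarizable continuum model of toluene; the shift with the change of medium is +0.6 kcal/mol. Looking at all 192 counted steps of this class, the median of the shifts is +1.1 kcal/mol, and +0.6 kcal/mol to +1.8 kcal/mol is the span of eight in ten; this step belongs to those counted and lies at the lower edge of that span. If a further step of this class is in question, the barrier in the conductor-like model of toluene is estimated as the one in the gas phase plus 1.1 kcal/mol; the margin on that is 0.7 kcal/mol (so far does the span reach from its median); the margin speaks of the shift alone and leaves open whether the continuum model is right; more than half of the median shift is margin here (0.7 kcal/mol of 1.1 kcal/mol): the direction carries to a further step, the size much less so. For the step at hand, 5.5 kcal/mol plus 1.1 kcal/mol gives 6.6 kcal/mol, and the calculation in the conductor-like model of toluene has 6.1 kcal/mol, and that leaves 0.5 kcal/mol, inside the margin; had nothing been added, 0.6 kcal/mol would lie between the two.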